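`CC(C)C[C@@:2]1(C)[CH:4]=[CH:9][CH2:5][S:6]1(=O)=O>>CC(C)C/[C:2](C)=[CH:4]/[CH:9]=[CH2:5].O=[S:6]=O`

`C[C@:2]1(c2ccc(Br)cc2)[CH:4]=[CH:9][CH2:5][S:6]1(=O)=O>>C/[C:2](c1ccc(Br)cc1)=[CH:4]\[CH:9]=[CH2:5].O=[S:6]=O`

Each of the two reactions drawn here, read from left to right, is a cheletropic loss of sulfur dioxide from a 3-sulfolene to a diene.

One group separates the two reactions: C2 carries an isobutyl group, joined through its methylene carbon, in the isobutyl member and a 4-bromophenyl group, joined through a ring carbon opposite the bromine, in the 4-bromophenyl member. All other atoms are drawn alike, so the rest of this account holds for both members. Each reactant is a five-membered ring of four carbon atoms and one sulfur atom. Around that ring, C2 is singly bonded to C4, C4 is doubly bonded to C9, C9 is singly bonded to the methylene carbon C5, C5 is singly bonded to S6, and S6 closes the ring at C2. S6 also bears two doubly bonded oxygen atoms, and C2 bears a methyl group beside the group that varies. Two bonds break, C2-S6 and C5-S6, so S6 leaves the ring with both of its oxygen atoms. C2-C4 rises to a double bond, C9-C5 rises to a double bond, and C4-C9 drops to a single bond. The varied group stands directly on C2, a reacting atom, outside the ring. The products are sulfur dioxide and an open-chain diene whose four-carbon backbone runs C2, C4, C9, C5, with C5 as its methylene end.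

Either member's barrier starts from the reactant at its lowest located minimum; at 1.0 kcal/mol or less a gap counts as too close to call; the barriers are given in electronic energy, in the gas phase; each structure is the one optimised at B3LYP-D3(BJ)/def2-SVP, whatever the level of its energy.

The barriers at B3LYP/def2-SVP are 21.7 kcal/mol for the isobutyl member and 16.7 kcal/mol for the 4-bromophenyl member; the 4-bromophenyl member's is the lower by 5.0 kcal/mol.

At B3LYP-D3(BJ)/def2-SVP, the isobutyl member has a barrier of 22.5 kcal/mol and the 4-bromophenyl member one of 17.7 kcal/mol: the 4-bromophenyl member has the lower barrier, by 4.8 kcal/mol.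

The isobutyl member's barrier moves by +0.8 kcal/mol from B3LYP/def2-SVP to B3LYP-D3(BJ)/def2-SVP, the 4-bromophenyl member's by +1.0 kcal/mol; the gap, the 4-bromophenyl member's barrier less the isobutyl member's, goes from -5.0 kcal/mol to -4.8 kcal/mol: a move of 0.2 kcal/mol.

Taking the counted pairs of the class together, 397 pairs of 293 reactions, the same change of level moves a barrier by 0.7 kcal/mol in the median and a pair's gap by 0.5 kcal/mol, sizes without sign; eight of ten gaps move by 1.1 kcal/mol or less; where the gap is called at B3LYP/def2-SVP, in 246 pairs, the order holds at B3LYP-D3(BJ)/def2-SVP in 192, turns in none and is too close to call in 54; the count takes in this pair too.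

When a further pair of the class is taken up, the estimate of the gap at B3LYP-D3(BJ)/def2-SVP is the gap at B3LYP/def2-SVP, to within 1.1 kcal/mol in eight cases of ten; against a gap's 0.5 kcal/mol, a barrier's own median move is 0.7 kcal/mol: more, but not twice as much; none of these numbers says how accurate either level is.

This pair's gap moves by 0.2 kcal/mol, within the allowance of 1.1 kcal/mol; the pair's order holds: the 4-bromophenyl member has the lower barrier at B3LYP/def2-SVP and at B3LYP-D3(BJ)/def2-SVP.

How often such an estimate holds was counted on some computed cases of the class; for further cases it may hold less often.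

B3LYP-D3(BJ)/def2-SVP puts the barriers too low: on the same geometries ωB97M-V/def2-TZVP gives 36.0 kcal/mol for the isobutyl member and 32.4 kcal/mol for the 4-bromophenyl member.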